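Here is the reaction as drawn; read it for its bonds: `CO[C:1]([CH:4]=[CH2:7])=[CH2:6].C1CC[C:9](=[S:2])C1>>CO[C:1]1=[CH:4][CH2:7][C:9]2(CCCC2)[S:2][CH2:6]1`. C7-C9 forms and C6-S2 forms. Does any bond break outright? None does. C9-S2 drops to a single bond, C7-C4 drops to a single bond, C1-C6 drops to a single bond, and C4-C1 rises to a double bond. The product `COC1=CCC2(CCCC2)SC1` carries a new six-membered ring.

That is the methoxy member. Swap the methoxy group on C1 for a formyl group and you have the formyl member, with `[CH2:7]=[CH:4][C:1](=[CH2:6])C=O` in place of `[CH2:7]=[CH:4][C:1](=[CH2:6])OC`; the partner `S=C1CCCC1` stays as it is. Where does the changed group sit? On C1, an atom that gains no new bond of its own, right next to C6, an atom that does. Two questions are now open for you. How high is the barrier in each member? And what differs at the transition state?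

Take the barrier now. Energies are given in electronic energy at ωB97M-V/def2-TZVP//B3LYP-D3(BJ)/def2-SVP in the gas phase and a barrier is counted from the separated molecules, unless something else is named. For this pair, going from the formyl member to the methoxy member raises the barrier in electronic energy above the separated molecules at ωB97M-V/def2-TZVP//B3LYP-D3(BJ)/def2-SVP in the gas phase by 5.8 kcal/mol, from 12.7 kcal/mol to 18.5 kcal/mol.

Turn to the transition states. The bond orders are of Wiberg's kind, in the IAO basis and the charges are IAO charges, at B3LYP-D3(BJ)/def2-SVP. The transition state is early in both members. How far have the two new bonds come? The mean share of their change in bond order that the two forming bonds have made at the transition state of the formyl member, 37%, and that at the transition state of the methoxy member, 38%, are about the same. Inside the methoxy member, how do the two new bonds stand against each other? At the transition state of the methoxy member, C6-S2 and C7-C9 are about equally far along. How evenly do the bonds change across the pair? The synchronicity at the transition state of the formyl member, 0.84, is smaller than that at the transition state of the methoxy member, 0.99. And where does each member end up? The reaction energy in electronic energy between the separate, relaxed molecules of the two sides at ωB97M-V/def2-TZVP//B3LYP-D3(BJ)/def2-SVP in the gas phase for the formyl member, -43.0 kcal/mol, is lower than that for the methoxy member, -38.5 kcal/mol.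

Now go through the charges, atom by atom. Start with C6-S2, the new bond next to the group, and its carbon: the charge on C6 at the transition state of the methoxy member, -0.32 e, is more negative than that at the transition state of the formyl member, -0.23 e. Next take the other new bond, C7-C9. At one end, the charge on C7 at the transition state of the formyl member, -0.28 e, is more negative than that at the transition state of the methoxy member, -0.25 e, and at the other, the charge on C9 at the transition state of the methoxy member, -0.09 e, is more negative than that at the transition state of the formyl member, -0.03 e.

How does the charge on C6 at the transition state go with the barrier in this pair?

In this pair the lower barrier in electronic energy above the separated molecules at ωB97M-V/def2-TZVP//B3LYP-D3(BJ)/def2-SVP in the gas phase goes with the less negative charge on C6 at the transition state.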